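`CC(=O)[N:1]1[CH2:7][CH:5]=[C:6]1c1ccoc1`

How far must N1-C7 stretch at the point where the four-membered ring gives way? The step as drawn is `CC(=O)[N:1]1[CH2:7][CH:5]=[C:6]1c1ccoc1>>CC(=O)/[N:1]=[C:6](\c1ccoc1)[CH:5]=[CH2:7]`. As drawn, from left to right, this step is a ring opening of N-acyl-2-azetines to N-acyl-1-azadienes.

In the reactant, N1, C7, C5 and C6 make up a four-membered ring. N1-C7 and N1-C6 are single bonds of that ring, C5-C7 is a third single bond, and C6-C5 is its double bond. An acetyl group sits on N1, one end of the bond that breaks. C7 is a methylene carbon, C5 carries one hydrogen, and C6, bonded to N1, carries a furan ring. In the open-chain product both groups stay where they were. One bond breaks, N1-C7, and no new bond joins two separate atoms. N1-C6 rises to a double bond, C5-C7 rises to a double bond, and C6-C5 drops to a single bond.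

What does the saddle point look like? The optimised structures have N1-C7 measuring 1.48 Å at the reactant end of the path and N1-C7 measuring 2.04 Å at the transition state. How far has each bond travelled there? By bond order is meant the Wiberg bond order in the IAO basis, by charge the IAO charge, at B3LYP-D3(BJ)/def2-SVP. In those terms the breaking bond stands at an N1-C7 bond order of 0.54 at the transition state, and N1-C7 has covered 48% of the way to its product bond order. The three neighbouring bonds show an N1-C6 bond order of 1.31, a C5-C7 bond order of 1.35 and a C6-C5 bond order of 1.43. The transition state is central, and along the path the bonds change in one stage.

Which end of the breaking bond takes up electrons? The nitrogen end goes from N1 with a charge of -0.17 e at the reactant end of the path to N1 with a charge of -0.27 e at the transition state. The carbon end goes from C7 with a charge of -0.13 e at the reactant end of the path to C7 with a charge of -0.11 e at the transition state.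

How high is the pass? Unless something else is named, an energy here is a free energy (harmonic, 1 atm) at ωB97M-V/def2-TZVP on geometries from B3LYP-D3(BJ)/def2-SVP in the gas phase and a barrier is counted from the minimum at the reactant end of the path. The calculation arrives at a barrier of 35.6 kcal/mol at ωB97M-V/def2-TZVP//B3LYP-D3(BJ)/def2-SVP in the gas phase, in free energy (harmonic, 1 atm), above the minimum at the reactant end of the path. Does a continuum around the molecule move that height? At B3LYP-D3(BJ)/def2-SVP, in electronic energy, the SMD (solvation model based on density) continuum model of acetonitrile in place of the gas phase moves the barrier, counted from the minimum at the reactant end of the path, by 0.8 kcal/mol: the two values count as about the same. Where does the step end? The open-chain product comes with a -9.2 kcal/mol reaction energy at ωB97M-V/def2-TZVP//B3LYP-D3(BJ)/def2-SVP in the gas phase, in free energy (harmonic, 1 atm), between the minima at the two ends of the path.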